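`O[CH3:2].C=[C-:9][NH+:5]=[CH2:3]`

Read off the drawing, a hydroxyl group sits on C2, and in the partner a positively charged nitrogen, N5, sits next to both C3 and C9: `O[CH3:2].C=[C-:9][NH+:5]=[CH2:3]>>C=[C:9]([NH:5][CH3:3])[CH2:2]O`. A carbon-carbon bond forms, a carbon-hydrogen bond forms, a carbon-hydrogen bond breaks and a carbon-nitrogen double bond becomes a single bond: this pattern the step shares with the other members of its class, steps that start from two molecules, all from a public data set, all recomputed at one level. The class takes in which changing bonds share an atom and leaves out all else in a structure; in size the members go up to 10 non-hydrogen atoms. C2 belongs to methanol and bears H2 and two other hydrogens beside the oxygen. The partner is a short open chain of four heavy atoms: a terminal methylene carbon, then C9, N5 and C3. C9 carries the formal negative charge and no hydrogen; a double bond joins it to the terminal methylene carbon and a single bond joins it to N5. N5 carries the formal positive charge and one hydrogen, and a double bond joins it to C3, a methylene carbon with two hydrogens. The two formal charges stand on neighbouring atoms, and the partner as a whole is neutral. In this step C2-C9 forms, linking the carbon of methanol to the negatively charged carbon. C2-H2 breaks, C3-H2 forms, and C3-N5 drops to a single bond. In the product, `C=[C:9]([CH2:2]O)[NH:5][CH3:3]`, C9 bears a hydroxymethyl group, C3 is a methyl group on N5, and N5 is a neutral amine nitrogen. The two barriers are taken from the separated molecules; one level serves throughout, B3LYP-D3(BJ)/def2-SVP in the gas phase, for geometries and harmonic frequencies too; in this class two molecules meet at the saddle point. Vibrations keep half a quantum each even at absolute zero: the zero-point energy; its change on the way to the saddle point goes into the barrier. For this step the calculation gives 22.9 kcal/mol in electronic energy and 21.7 kcal/mol with zero-point energy: its correction is -1.2 kcal/mol. In the 64 steps counted for this class the median correction is -0.9 kcal/mol, four in five from -1.6 kcal/mol to -0.2 kcal/mol; this step's correction lies inside that range. On a further step of the class take 0.9 kcal/mol off the electronic barrier and keep a margin of 0.7 kcal/mol: that held in at least four of five counted steps. The rule's answer for this step is 22.0 kcal/mol, the calculated barrier 21.7 kcal/mol; they part by 0.3 kcal/mol: inside the margin.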